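Student: How high is the barrier for splitting `[H]/N=C\C=C(\C)OO` into `C#CC` and `[H]/N=C\OO`, and what does the saddle point look like?

The forecaster pictured the peroxy oxygen handed from one carbon to another across a closed loop of the reacting atoms. Let me retell that reasoning, and then set the calculation beside it.

Here is the labelled reaction: `[H]/N=[CH:2]\[CH:4]=[C:1](\C)[O:7]O>>C[C:1]#[CH:4].[H]/N=[CH:2]\[O:7]O`. Read off the drawing, C2-O7 forms. C4-C2 breaks, and C1-O7 breaks. The atoms C1, C4, C2 and O7 make a ring of four atoms at the transition state. On the product side there are two molecules, one holding C1 and C4, the other holding C2 and O7.

The forecaster reasoned that the angles at the two trigonal carbons would have to close up to make such a ring. It reasoned that two breaking sigma bonds should be only weakly paid for by one new sigma bond and a tightening pi system. The forecaster thought the imine nitrogen might help a little by making its carbon a willing acceptor for the oxygen. It thought the methyl group might steady the carbon that becomes part of the alkyne. The forecaster judged that neither helper could remove the cost of the small ring, and its guess for the barrier was set accordingly.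

On geometry, the forecaster argued that both breaking bonds should be largely gone before the new bond could compensate. It expected a central transition state on that ground. The forecaster expected the breaking carbon-carbon bond to be stretched more than the breaking carbon-oxygen bond.

Now the calculated picture, geometry ahead of energy. The saddle point has C2-O7 at 1.65 Å and C4-C2 at 1.71 Å and C1-O7 at 2.07 Å at the transition state. The guess that the breaking carbon-carbon bond would be stretched more than the breaking carbon-oxygen bond did not hold.

Lengths alone leave open how much bonding remains, and bond orders speak to that. A word on definitions: charges are IAO charges and bond orders are Wiberg bond orders in the IAO basis, at B3LYP-D3(BJ)/def2-SVP on the data set's geometries. The calculation gives a bond order of 0.61 for C2-O7 at the transition state, and for the breaking pair the bond order of C1-O7 at the transition state, 0.27, is smaller than that of C4-C2, 0.65. For the bond that is drawn double in the reactant and triple in propyne, the calculation gives a bond order of 2.19 for C1-C4 at the transition state. On how far each of the three has come: C2-O7 has made 59% of its change in bond order, C4-C2 has made 37% of its change in bond order, and C1-O7 has made 73% of its change in bond order. The guess that both breaking bonds would be largely gone before the new bond could compensate did not hold, since C4-C2 lags behind C2-O7. Comparing the two breaking bonds, C1-O7 is further along than C4-C2 at the transition state. Over the whole set, the three forming and breaking bonds have made 56% of their change in bond order on average at the transition state.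

The ring atoms also carry charge. The calculation gives a charge of -0.28 e on O7 and a charge of 0.18 e on C2.

Now your question about height. For all that comes next, energies are given in electronic energy at B3LYP-D3/TZVP in the gas phase, unless something else is named, and a barrier is counted from the reactant as the data set optimised it on its own. The energies are the RGD1 data set's own, at B3LYP-D3/TZVP; the set assigned the saddle point to this reaction with a trained classifier and reports no path followed from it at a DFT level; bond orders and charges are ours, at B3LYP-D3(BJ)/def2-SVP on the data set's geometries. The calculation gives an 86.5 kcal/mol barrier in electronic energy at B3LYP-D3/TZVP in the gas phase (above the reactant as the data set optimised it on its own). Between the two sides it gives a reaction energy of 32.3 kcal/mol in electronic energy at B3LYP-D3/TZVP in the gas phase (between the molecules of the two sides, each as the data set optimised it on its own). For the back reaction, propyne and the hydroperoxy imine recombining, it gives a reverse barrier of 54.2 kcal/mol in electronic energy at B3LYP-D3/TZVP in the gas phase (above the separate products, each as the data set optimised it on its own).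

That leaves the verdicts, item by item. On the barrier, the blind forecast of 52.0 kcal/mol for the barrier in electronic energy at B3LYP-D3/TZVP in the gas phase (above the reactant as the data set optimised it on its own) came out 34.5 kcal/mol too low. On the carbon-carbon bond, the blind forecast of 2.05 Å for C4-C2 at the transition state came out 0.34 Å too long. On the carbon-oxygen bond that breaks, the forecast of 1.95 Å for C1-O7 came out 0.12 Å too short, which counts as a hit. On the position of the saddle point, the blind forecast that the transition state would be central holds: this is a central transition state.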